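Note to self, structures first. As drawn, `O[C@@H](CO[CH:6]=[O:9])[CH3:4]>>O[C@H]1CO[C@H:6]([OH:9])[CH2:4]1` has a methyl group at one reacting end: C4, with H4 among its three hydrogens, bonded to the carbon that bears the hydroxyl group. The other reacting end is a formyl group: C6, with its own hydrogen, double-bonded to O9 and single-bonded to the ester oxygen, and a methylene group links that oxygen to the hydroxyl-bearing carbon. A carbon-carbon bond forms, a hydrogen-oxygen bond forms, a carbon-hydrogen bond breaks and a carbon-oxygen double bond becomes a single bond: this step and the other members of its class, steps that start from one molecule, taken from two public data sets and computed anew, share this pattern of bonds. The sorting looks at the changing bonds and at which of them share an atom, at nothing beyond in the molecule; the members hold up to 10 non-hydrogen atoms.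

The reactant `[CH3:4][C@@H](O)CO[CH:6]=[O:9]` is one open chain, a formate ester that also carries a hydroxyl group. Now the named atoms. C4-H4 breaks, and O9-H4 forms at the carbonyl oxygen. C4-C6 forms, joining the methyl carbon to the formyl carbon, and C6-O9 drops to a single bond. At the saddle point, C4, H4, O9 and C6 form a ring of four atoms. The product `O[C@H]1CO[C@H:6]([OH:9])[CH2:4]1` is a five-membered ring of four carbons and one oxygen. C6 now bears a hydroxyl group, made of O9 and the former H4, next to the ring oxygen, which makes it a hemiacetal carbon. C4 is now a ring methylene group.

Both barriers count from the minimum at the reactant end of the path, at B3LYP-D3(BJ)/def2-SVP in the gas phase, with geometries and harmonic frequencies of that level; in this class one molecule passes through the saddle point. To the electronic barrier is added the change in zero-point energy, the energy that a molecule's vibrations keep even at absolute zero. This step's barrier goes from 88.7 kcal/mol in electronic energy to 84.6 kcal/mol with zero-point energy: by -4.1 kcal/mol. 96 steps of the class are counted: their median correction is -3.5 kcal/mol, and four of five run from -4.5 kcal/mol to -2.6 kcal/mol; this step's correction lies inside that range. The rule to carry over: electronic barrier less 3.5 kcal/mol gives the barrier with zero-point energy, within 1.0 kcal/mol for at least four in five counted steps. On this step the rule predicts 85.2 kcal/mol, the calculation finds 84.6 kcal/mol, 0.6 kcal/mol away, inside the margin.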